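The forecaster had before it only the two drawn molecules, the list of bonds that change, and the level and medium at which an answer was wanted; no energy, no length and no bond order from the calculation was available to it. The drawn reaction is `FC(F)(F)c1ccc([N:5]=[N+:2]=[N-:4])cc1.CO/[CH:1]=[CH:9]/C>>CO[C@@H:1]1[N:5](c2ccc(C(F)(F)F)cc2)[N:2]=[N:4][C@H:9]1C`. In naming the molecules, partner A is `[N-:4]=[N+:2]=[N:5]c1ccc(C(F)(F)F)cc1`, which bears N2, N4 and N5, and partner B is `C/[CH:9]=[CH:1]/OC`, which bears C1 and C9. As drawn, N5 carries the aryl ring with its trifluoromethyl group, N2 is the central nitrogen and N4 the terminal one. In the other molecule C1 bears the methoxy group and C9 the methyl group. Two bonds must form, N5-C1 and N4-C9, and with them a ring of five atoms closes in the product `CO[C@H]1[C@H](C)N=NN1c1ccc(C(F)(F)F)cc1`.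

From these structures the forecaster reasoned that the methoxy group would push electron density onto C9. It reasoned that the trifluoromethyl group would draw density out of the azide through N5, so that N4 should be the site that takes up that density. The forecaster concluded that the contact between N4 and C9 would be the shorter of the two at the transition state, and that N5-C1 would still be long there. On the height of the barrier, the forecaster argued that both substituents should bring the frontier orbitals closer and that the cycloaddition should be moderately facile. The forecaster thought that the energy released in making two single bonds and a ring would pull the transition state toward the reactants, and it expected an early one.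

The geometry of the saddle point comes before any energy. In the optimised structure the reacting atoms form a ring of five atoms, and the terminal nitrogen's contact appears as N4-C9 measuring 2.05 Å at the transition state. For this distance, the forecast of 2.05 Å for N4-C9 came out exactly right, which counts as a hit. The other contact, at the nitrogen that bears the aryl ring, is found with N5-C1 measuring 2.31 Å. The forecast of 2.40 Å for N5-C1 came out 0.09 Å too long, which counts as a hit. For scale, the finished ring has N5-C1 measuring 1.46 Å at the product end of the path and N4-C9 measuring 1.48 Å.

How far the bonding has changed at this point is a separate question from the distances, and it needs a definition: charges are IAO charges and bond orders are Wiberg bond orders in the IAO basis, at B3LYP-D3(BJ)/def2-SVP. By that measure N4-C9 has covered 42% of the way to its product bond order at the transition state, while N5-C1 has covered 23% of the way to its product bond order. The calculation also reports that on average the two forming bonds stand at 33% of their change in bond order. On the position of the saddle point along the path, the blind forecast that the transition state would be early holds: this is an early transition state.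

The frontier orbitals of the separate molecules can be set side by side as well: the gap from the HOMO of partner B to the LUMO of partner A at B3LYP-D3(BJ)/def2-SVP, 4.3 eV, is smaller than the gap from the HOMO of partner A to the LUMO of partner B at B3LYP-D3(BJ)/def2-SVP, 7.9 eV.

There remains the height of the saddle point. A convention applies: unless something else is named, an energy here is an electronic energy at M06-2X/def2-TZVP on geometries from B3LYP-D3(BJ)/def2-SVP in the gas phase, and a barrier is counted from the separated molecules. At the level of the geometries themselves the cost can be divided between the two molecules, and the 24.6 kcal/mol of electronic energy to distort partner A, the 8.2 kcal/mol of electronic energy to distort partner B and the electronic interaction energy of -21.3 kcal/mol between them add up to the barrier of 11.5 kcal/mol in electronic energy above the separated molecules at B3LYP-D3(BJ)/def2-SVP in the gas phase. The product side is characterised by a reaction energy in electronic energy between the separate, relaxed molecules of the two sides at M06-2X/def2-TZVP//B3LYP-D3(BJ)/def2-SVP in the gas phase that comes to -30.9 kcal/mol. With the energies re-evaluated on the same geometries, the saddle point corresponds to a 21.2 kcal/mol barrier in electronic energy above the separated molecules at M06-2X/def2-TZVP//B3LYP-D3(BJ)/def2-SVP in the gas phase. Against this value, the blind forecast of 16.0 kcal/mol for the barrier in electronic energy above the separated molecules at M06-2X/def2-TZVP//B3LYP-D3(BJ)/def2-SVP in the gas phase came out 5.2 kcal/mol too low.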